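`[H]/N=C1\C[C:9](=O)[O:3][CH:5]1C`

C9-H5 is the new bond to be made, and C5-H5 and C9-O3 are the bonds to be broken, in the reaction `[H]/N=C1\C[C:9](=O)[O:3][CH:5]1C>>[H]/N=C(\C[CH:9]=O)[C:5](C)=[O:3]`. This step is classed by the bonds that change in it: a carbon-hydrogen bond forms, a carbon-hydrogen bond breaks, a carbon-oxygen bond breaks and a carbon-oxygen single bond becomes a double bond; the other members are steps that start from one molecule, taken from two public data sets and computed anew, that share this pattern. Of a structure only the changing bonds, and which of them have an atom in common, decide on membership; 9 non-hydrogen atoms is the largest member's size. The reactant is a five-membered lactone whose ring runs from the ester carbon C9 through the ring oxygen O3 to C5, on to an imine carbon, and through a methylene group back to C9. The imine nitrogen, outside the ring, carries one hydrogen. C9 bears a carbonyl oxygen besides its single bond to O3. C5 bears a methyl group and the hydrogen H5 besides O3 and the imine carbon. C9-O3 breaks, which opens the ring at the ester linkage. C5-H5 breaks and C9-H5 forms in the same step, with H5 ending on the carbon that O3 has left. C5-O3 rises to a double bond. At the saddle point the reacting atoms C9, O3, C5 and H5 form a ring of four atoms. The product is an open chain: C9 is now an aldehyde carbon bearing the former H5 and its carbonyl oxygen, and C5 is a ketone carbon bearing O3 as its carbonyl oxygen beside the methyl group and the imine carbon. In this class one molecule passes through the saddle point; level, geometries and harmonic frequencies: B3LYP-D3(BJ)/def2-SVP; an ideal gas, 298.15 K, 1 atm; barriers count from the minimum at the reactant end of the path. Three terms lead from the electronic barrier to the free energy of activation: zero-point energy, thermal enthalpy, and minus the temperature times the entropy, each as a change. A correction of -4.8 kcal/mol leads from this step's barrier of 80.6 kcal/mol in electronic energy to 75.8 kcal/mol in free energy. In the 63 steps counted for this class the median correction is -4.1 kcal/mol, four in five from -5.7 kcal/mol to -2.8 kcal/mol; this step's correction lies inside that range. On a further step of the class take 4.1 kcal/mol off the electronic barrier and keep a margin of 1.6 kcal/mol: that held in at least four of five counted steps. The rule's answer for this step is 76.5 kcal/mol, the calculated barrier 75.8 kcal/mol; they part by 0.7 kcal/mol: inside the margin.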